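At the reactant end of the path stands `CC[C:8](=[O:2])/[C:7](Br)=[C:5](/C)[O:1][C:3](C)=O`, and the careful way in is to ask what this drawing commits us to and what it leaves open. C8 carries an ethyl group and is doubly bonded to O2, which makes it a ketone carbon. C8 is joined to C7, which bears the bromine and is doubly bonded to C5. C5 carries a methyl group and O1, and O1 is bonded to C3, the carbon of an acetyl group.

The product end is `CC/[C:8]([O:2][C:3](C)=O)=[C:7](\Br)[C:5](C)=[O:1]`. Go through the two drawings atom by atom. The ethyl group stays on C8, the bromine stays on C7, and the methyl group stays on C5. The carbonyl oxygen of the acetyl group stays on C3. The one group that has changed its place is the acetyl group, which now sits on O2. O2-C3 forms and O1-C3 breaks. The double bonds are redrawn as well: C8-C7 rises to a double bond and C5-O1 rises to a double bond, while O2-C8 drops to a single bond and C7-C5 drops to a single bond.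

That much the drawings settle. What they leave open can be put as four questions. How high is the barrier to this transfer? Where on the path does the transition state lie? Do O2-C3 and O1-C3 change together, or one after the other? And does the acetyl group rest at an intermediate on its way across?

A figure means something once its terms are fixed. The level is B3LYP-D3(BJ)/def2-SVP in the gas phase and the energies are given in electronic energy, unless something else is named; a barrier is counted from the minimum at the reactant end of the path. By bond order is meant the Wiberg bond order in the IAO basis, by charge the IAO charge.

The atom to watch is C3, with one distance to each of the two oxygens. Where does it stand at the beginning of the stretch in which the bonds change? At 2% of the stretch of the path in which the bonds change the electronic energy at B3LYP-D3(BJ)/def2-SVP in the gas phase is 1.9 kcal/mol above the minimum at the reactant end of the path, with O2-C3 at 2.37 Å (bond order 0.05), O1-C3 at 1.41 Å (0.90).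

Next comes the top of the climb, and the question of its place. The transition state lies at 51% of the stretch of the path in which the bonds change, and judged by how far the bond changes have come, the transition state is central. How high is that top? The saddle point stands at a barrier of 12.5 kcal/mol in electronic energy above the minimum at the reactant end of the path at B3LYP-D3(BJ)/def2-SVP in the gas phase. A sceptic asks for a second figure on the same question, and the calculation has one in a barrier of 14.4 kcal/mol in electronic energy above the minimum at the reactant end of the path at ωB97M-V/def2-TZVP//B3LYP-D3(BJ)/def2-SVP in the gas phase.

Now the sequence, which needs both bonds on one scale. O2-C3 reaches half of its change at 52% of the stretch of the path in which the bonds change, and O1-C3 reaches half of its change at 49% of that stretch.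

Is there a resting place for the acetyl group anywhere on the way? The path runs in one stage.

That leaves the far end of the stretch, with the same two distances from C3 to read. At 100% of the stretch of the path in which the bonds change the electronic energy at B3LYP-D3(BJ)/def2-SVP in the gas phase is 2.6 kcal/mol above the minimum at the reactant end of the path, with O2-C3 at 1.41 Å (bond order 0.91), O1-C3 at 2.41 Å (0.04).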